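`[cH:3]1[cH:1][cH:6][n:9][n:11][cH:10]1.CS(=O)(=O)/[CH:8]=[CH:4]/C>>CS(=O)(=O)[C@@H:8]1[C@H:10]2[CH:3]=[CH:1][C@H:6]([N:9]=[N:11]2)[C@H:4]1C`

`[cH:3]1[cH:1][cH:6][n:9][n:11][cH:10]1.C/[CH:4]=[CH:8]/C>>C[C@H:4]1[C@@H:6]2[CH:1]=[CH:3][C@@H:10]([N:11]=[N:9]2)[C@@H:8]1C`

The pair shown is made of two reactions of a single class: each time, from left to right as drawn, a Diels-Alder reaction of an azine with an alkene or allene.

Same in both reactions: the left-hand side has two separate molecules, a six-membered ring of four carbons and two adjacent nitrogens, and an open-chain alkene. Ring atoms, in order: C3, C1, C6, N9, N11, C10. The alkene carbons are C4 and C8, and C4 carries a methyl group in both members. The right-hand side is one molecule. C6 and C10 are its bridgeheads, linked by three bridges: C1 and C3, N9 and N11, C4 and C8.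

New on the right, for both members: C6-C4 and C10-C8, so two bonds form. No pair of bonded atoms comes apart entirely. C4-C8 drops to a single bond. C3-C1 and N9-N11 each rise to a double bond. C1-C6, C3-C10, C6-N9 and N11-C10 each drop to a single bond.

The one changed group stands on C8: the methylsulfonyl member has a methylsulfonyl group there, attached through sulfur, and the methyl member has a methyl group. On both sides of each reaction the group sits directly on C8, an atom whose bonds change. On the right, C8 is bonded to both C4 and C10.

In the solvent model no structure is relaxed again: reactants and products stand as optimised in the gas phase; the reaction energies compared are electronic ones, from the single level B3LYP-D3(BJ)/def2-SVP; lower means further towards the negative; at 1.0 kcal/mol or less apart, two reaction energies are too close to call; right-hand side less left-hand side, taken between the separate, relaxed molecules of the two sides: that is either member's reaction energy.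

Taken in the gas phase, the reaction energy is -12.6 kcal/mol in the methylsulfonyl member's case and -7.6 kcal/mol in the methyl member's: the methylsulfonyl member is lower in reaction energy by 5.0 kcal/mol.

For the reaction energy in a conductor-like polarizable continuum model of toluene the calculation returns -9.8 kcal/mol for the methylsulfonyl member and -6.0 kcal/mol for the methyl member: the methylsulfonyl member is lower in reaction energy by 3.8 kcal/mol.

Subtracting the methylsulfonyl member's reaction energy from the methyl member's gives the energy of a formal exchange: the methyl member's reaction forwards, the methylsulfonyl member's backwards.

As the medium changes, the methylsulfonyl member's reaction energy shifts by +2.8 kcal/mol, the methyl member's by +1.6 kcal/mol; the difference was +5.0 kcal/mol and becomes +3.8 kcal/mol: a change of 1.2 kcal/mol.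

Within the class (319 counted pairs from 277 reactions), one reaction energy shifts by 0.9 kcal/mol and a pair's difference by 0.4 kcal/mol (median sizes); in eight pairs out of ten the difference changes by 0.7 kcal/mol at most; a lower member can be named in the gas phase in 233 pairs: in the conductor-like model of toluene the same member is lower in 217, the other in none, and the call is too close in 16; this pair was itself counted for the class.

If a pair is a new one of this class, carry the difference in the gas phase over unchanged; eight times out of ten the difference in the conductor-like model of toluene lies within 0.7 kcal/mol of that; in 217 of the 233 ranked pairs the lower member stays the same; for a single reaction energy the median shift is 0.9 kcal/mol: at least twice a difference's 0.4 kcal/mol; the counts compare one setting with the other and give no verdict on the continuum model.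

Held against that rule, this pair's difference changes by 1.2 kcal/mol, outside the rule's 0.7 kcal/mol; the methylsulfonyl member stays the lower member, in the gas phase and in the conductor-like model of toluene.

How often such an estimate holds was counted on some computed cases of the class; for further cases it may hold less often.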